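`N[C:7](=[N+:8]=[CH-:3])[CH2:4]N`

Question: how does the hydrogen H4 travel from C4 to C3 in `N[C:7](=[N+:8]=[CH-:3])[CH2:4]N`, and where along the path does the energy peak?

Start with the groups as drawn. In the reactant `[CH-:3]=[N+:8]=[C:7](N)[CH2:4]N` the carbon C3 is a terminal carbon that carries one hydrogen and a formal negative charge. It is doubly bonded to N8, which carries the formal positive charge, and N8 is in turn doubly bonded to C7. C7 bears an amino group and is singly bonded to C4. C4 is a saturated carbon with an amino group of its own and with the hydrogen H4. The chain that matters therefore runs C3, N8, C7, C4, with H4 hanging on one end of it and the formally anionic carbon at the other.

In the product `[CH2:3]=[N:8]/[C:7](N)=[CH:4]\N` no formal charges are left. The former H4 now sits on C3, which has become a methylene end doubly bonded to N8. The whole change is `N[C:7](=[N+:8]=[CH-:3])[CH2:4]N>>N/[C:7]([N:8]=[CH2:3])=[CH:4]/N`. Reading the two drawings against each other gives the list of bonds. C3-H4 forms. C4-H4 breaks. C7-C4 rises to a double bond. C7-N8 drops to a single bond. With H4 counted in, the reacting atoms H4, C4, C7, N8 and C3 form a ring of five atoms at the transition state.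

Three things are open. How does H4 stand between its two carbons at different points of the path? Where in the stretch of bond change does the transition state lie? And how high is the barrier?

Two conventions come before any number. For the bonds, by bond order is meant the Wiberg bond order in the IAO basis, by charge the IAO charge. For the energies, energies are given in electronic energy at B3LYP-D3(BJ)/def2-SVP in the gas phase, unless something else is named, and a barrier is counted from the minimum at the reactant end of the path.

Now follow the path from the reactant end, and watch the two distances from H4, one to the carbon that holds it and one to the carbon that will receive it. In the calculation, at 27% of the stretch of the path in which the bonds change the electronic energy at B3LYP-D3(BJ)/def2-SVP in the gas phase is 20.0 kcal/mol above the minimum at the reactant end of the path, with C3-H4 at 2.05 Å (bond order 0.10), C4-H4 at 1.14 Å (0.82).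

Where is the top? According to the computed path, the transition state lies at 61% of the stretch of the path in which the bonds change. As for its character, judged by how far the bond changes have come, the transition state is central. The two bonds to H4 each have a midpoint of their own: C3-H4 reaches half of its change at 64% of the stretch of the path in which the bonds change, and C4-H4 reaches half of its change at 64% of that stretch. On the shape of the whole process, along the path the bonds change in one stage.

Beyond the top, look at the same two distances again and ask which carbon now holds H4. On the product side, at 77% of the stretch of the path in which the bonds change the electronic energy at B3LYP-D3(BJ)/def2-SVP in the gas phase is 19.3 kcal/mol above the minimum at the reactant end of the path, with C3-H4 at 1.31 Å (bond order 0.70), C4-H4 at 1.61 Å (0.23).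

That leaves the height of the top itself. The path has a 27.6 kcal/mol barrier in electronic energy above the minimum at the reactant end of the path at B3LYP-D3(BJ)/def2-SVP in the gas phase. A single-point energy on the same geometries yields a 26.8 kcal/mol barrier in electronic energy above the minimum at the reactant end of the path at ωB97M-V/def2-TZVP//B3LYP-D3(BJ)/def2-SVP in the gas phase.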